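`C[c:1]1[n:11][n:8][cH:9][n:6][n:4]1.CC[C:2]#[C:3]C>>CC[C:2]1=[C:3](C)[C@H:9]2[N:8]=[N:11][C@:1]1(C)[N:4]=[N:6]2`

`C[c:1]1[n:11][n:8][cH:9][n:6][n:4]1.C[C:3]#[C:2]C(F)(F)F>>C[C@:1]12[N:11]=[N:8][C@H:9]([N:6]=[N:4]1)[C:3](C)=[C:2]2C(F)(F)F`

The two reactions shown share their class: either one, taken from left to right as drawn, is a Diels-Alder reaction of an azine with an alkyne.

The tetrazine on the left-hand side is the same in the ethyl member and the trifluoromethyl member: a six-membered ring of C1, N11, N8, C9, N6 and N4, with a methyl group on C1 and a hydrogen on C9. Its partner in each member is an alkyne whose triple bond joins C2 and C3, with a methyl group on C3. The right-hand side of each member is one bicyclic molecule, with C1 and C9 as bridgeheads joined by three bridges of two atoms each: C2-C3, N4-N6 and N11-N8. Two bonds form, C1-C2 and C9-C3, and no bond is gone as drawn. C2-C3 is a double bond on the right, as are N4-N6 and N11-N8, while C1-N4, N6-C9, C1-N11 and N8-C9 are single bonds there. The one group changed is the substituent on C2: an ethyl group in the ethyl member, a trifluoromethyl group in the trifluoromethyl member. On both sides it is bonded directly to C2, an atom whose bonds change: an alkyne carbon on the left, and on the right a bridge carbon bonded to C1.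

Both reaction energies are defined alike: the difference between the separate, relaxed molecules of the two sides, with the left-hand side subtracted; reaction energies are ranked with their signs, the more negative being the lower, and not ranked at 1.0 kcal/mol or less apart; neither the kind of energy nor the medium changes: each number is an electronic reaction energy in the gas phase; reactants and products keep the structures optimised at B3LYP-D3(BJ)/def2-SVP, at whichever level their energy is computed.

At B3LYP/def2-SVP the reaction energy of the ethyl member is -26.2 kcal/mol and that of the trifluoromethyl member -31.1 kcal/mol, so that the trifluoromethyl member lies 4.9 kcal/mol lower.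

At B3LYP-D3(BJ)/def2-SVP, -37.1 kcal/mol is computed as the reaction energy of the ethyl member, -41.1 kcal/mol as that of the trifluoromethyl member: the trifluoromethyl member is lower in reaction energy by 4.0 kcal/mol.

The trifluoromethyl member's reaction energy less the ethyl member's equals the energy of an exchange on paper, in which the trifluoromethyl member's reaction runs forwards and the ethyl member's backwards.

The shifts from B3LYP/def2-SVP to B3LYP-D3(BJ)/def2-SVP are -10.9 kcal/mol (the ethyl member) and -10.0 kcal/mol (the trifluoromethyl member); with its sign, the difference is -4.9 kcal/mol before and -4.0 kcal/mol after the change, 0.9 kcal/mol apart.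

For 100 counted pairs from 84 reactions of the class, 0.9 kcal/mol is the median size of a difference's change, 8.2 kcal/mol that of a reaction energy's shift; in eight pairs out of ten the change is 2.0 kcal/mol or less; a lower member is named at B3LYP/def2-SVP in 85 pairs; at B3LYP-D3(BJ)/def2-SVP that member stays lower in 81, gives way in none, and the call is too close in 4; this pair was itself counted for the class.

In the case of one more pair from this class, take the difference as it stands at B3LYP/def2-SVP and use that value at B3LYP-D3(BJ)/def2-SVP: eight pairs out of ten stay within 2.0 kcal/mol; the ranking is kept in 81 of 85 ranked pairs; one reaction energy alone shifts by 8.2 kcal/mol in the median, at least double the 0.9 kcal/mol of a difference; the counts compare one setting with the other and give no verdict on either level.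

Carried over unchanged, this pair's difference would be off by 0.9 kcal/mol, within the 2.0 kcal/mol allowed; the trifluoromethyl member stays the lower member, at B3LYP/def2-SVP and at B3LYP-D3(BJ)/def2-SVP.

How often such an estimate holds was counted on some computed cases of the class; for further cases it may hold less often.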